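A: The reaction as drawn is `C[C:5]1=[CH:8][C@H:7](C)[S:3](=O)(=O)[CH2:2]1>>C[C:5](/[CH:8]=[CH:7]\C)=[CH2:2].O=[S:3]=O`. On the left stands a five-membered ring, and S3 in it carries two oxygens, each doubly bonded.

B: What sits on the two carbons next to sulfur?

A: C7 bears a methyl group and a hydrogen, and it is a stereocentre as drawn. C2 is a plain methylene. So the two sides of S3 differ, and C7-S3 and C2-S3 are different bonds.

B: And the other two ring carbons?

A: C5 carries the second methyl group and no hydrogen, and C8 carries one hydrogen. The ring double bond lies between these two. Read along the ring, the carbons run C2, C5, C8, C7, with S3 closing the loop.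

B: Sulfur leaves, then?

A: Yes, with both its oxygens, as sulfur dioxide, `O=[S:3]=O`. C7-S3 breaks and C2-S3 breaks, and the four carbons stay behind as an open chain. Neither methyl group leaves its carbon, and no carbon-carbon bond breaks.

B: Where do the double bonds end up?

A: C8-C5 drops to a single bond. C7-C8 rises to a double bond, and C5-C2 rises to a double bond. That gives the diene `[CH2:2]=[C:5](C)/[CH:8]=[CH:7]\C`, with a methylene end at C2 and methyl groups on C5 and C7.

B: What becomes of the stereocentre at C7?

A: It is gone, as C7 now carries a double bond. That double bond is drawn with C5 and the methyl group of C7 on the same side. Nothing on either side of the arrow bears a formal charge.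

B: How high is the barrier to all this?

A: No structure was relaxed in a solvent: each number there rests on single points at the gas-phase geometries and is set against the gas phase; energies are electronic, at B3LYP-D3(BJ)/def2-SVP, the barrier counted from the minimum at the reactant end of the path; 0.5 kcal/mol or less counts as about the same. The loss of sulfur dioxide from `CC1=C[C@H](C)S(=O)(=O)C1` carries a barrier of 24.0 kcal/mol in the gas phase.

B: In the conductor-like model acetonitrile raises the barrier by 1.2 kcal/mol and toluene raises it by 0.7 kcal/mol.

A: In SMD acetonitrile raises the barrier by 1.1 kcal/mol and toluene raises it by 0.5 kcal/mol: the second counts as about the same as in the gas phase.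

B: The conductor-like model and SMD lie within 0.5 kcal/mol of each other in the barrier, for each solvent.

A: The charges are IAO charges.

B: The labelled atoms are the ring atoms as drawn, C2, C5, C7, C8 and S3: at them C7-S3 and C2-S3 break, C7-C8 and C5-C2 rise to double bonds, and C8-C5 drops to a single bond.

A: The labelled atoms bear 0.66 e less charge, whatever its sign, at the transition state than at the reactant end of the path.

B: Of every 100 steps computed alike whose labelled atoms bear over 0.10 e less charge, signs aside, at the transition state, acetonitrile in the conductor-like model lowers the barrier in 31, leaves it about the same in 36 and raises it in 33: this step is one of the 33 with the higher barrier; in SMD acetonitrile raises this step's barrier. B3LYP-D3(BJ)/def2-SVP puts this step's gas-phase barrier too low: on the same geometries ωB97M-V/def2-TZVP gives 38.7 kcal/mol.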